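Take compound P, `[NH:4]([C:5](=[O:1])c1sccc1)[c:2]1n[nH]c(SC)c1S(=O)(=O)c1ccccc1`, and start at the methylthio group on its pyrazole ring. The neighbouring ring carbon bears a phenylsulfonyl group, and the carbon after it is C2. From C2 the chain leaves the ring through N4, which holds H4 and the carbonyl carbon C5; C5 carries O1 and a thiophene ring.

Now take compound Q, `Cc1[c:13]([NH:9][C:6](=[O:10])[CH:12]2[CH2:7]CCCCC2)c(n(Cc2ccc(cc2)Br)cc1Br)=[O:8]`, and start at the bromobenzyl group on the ring nitrogen of its pyridone. The adjacent ring carbon carries O8 as a carbonyl, and the next one is C13, with a methyl-bearing carbon on its far side and a bromine on the carbon beyond. From C13 the chain leaves through N9, which holds H9 and the carbonyl carbon C6; C6 carries O10 and, through C12, a cycloheptane ring.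

At the moving part the drawings are alike: a carbonyl carbon meets a nitrogen bearing a hydrogen and a carbon of a nitrogen-containing ring. The differences sit on each side of that bond. C5 is attached to an aromatic thiophene, while C6 is attached to the saturated ring carbon C12. On the nitrogen side, the pyridone has a carbonyl oxygen, O8, on the ring carbon beside C13, whereas the pyrazole has a sulfonyl group beside C2.

The step, each time, is a turn about the bond from carbon to nitrogen of an N-aryl amide. In each amide the carbonyl oxygen serves as the marker for the sides of the bond. Both geometries and energies were computed with the neural network potential OrbMol v2. In the starting form C2 of compound P stands on the side of O1, and in the final form H4 does. Gas-phase electronic energy is meant, counted from the starting minimum. The path passes over a saddle point 9.0 kcal/mol above the start for compound P. Each barrier comes from one starting conformer only. In the starting form C5-N4 of compound P is 1.38 Å, at the top of the barrier 1.45 Å, in the final form 1.38 Å. The group joined through C2-N4 of compound P turns as well. The end minus the start of compound P is 0.3 kcal/mol, too little to call one the lower. The potential was fitted to ωB97M-V/def2-TZVPD. Turn now to the pyridone amide. C13 and H9 of compound Q trade places: C13 is on the side of O10 in the starting form, H9 in the final form. The other path carries a barrier of 15.1 kcal/mol for compound Q and 10.2 kcal/mol for the reverse step of compound Q. The step of compound Q ends 4.9 kcal/mol above its start. C6-N9 of compound Q reads 1.47 Å at the top of the barrier, against 1.39 Å in the starting form and 1.38 Å in the final form. The torsion angle O10-C6-N9-H9 of compound Q moves from about -160° through 59° at the top of the barrier to about -5°. At the top of the barrier the torsion O10-C6-N9-C13 of compound Q comes to -68°; it is about -20° in the starting form and about -160° in the final form. At the top of the barrier both groups on N9 of compound Q lean toward O10, one on each face of the carbonyl plane. At the top of the barrier the sum of the three bond angles at N9 of compound Q comes to about 335°; it is 349° in the starting form and 354° in the final form. A turn about C13-N9 of compound Q comes with the motion. C6-C12 of compound Q turns as well on the way. At the top of the barrier the torsion angle N9-C6-C12-C7 of compound Q comes to 71°; it is about 150° in the starting form and about 90° in the final form. C6-C12 of compound Q reads 1.50 Å at the top of the barrier, against 1.52 Å in the starting form and 1.52 Å in the final form. One saddle point was located in each molecule, and more may exist. In the starting form H9···O8 of compound Q is 2.3 Å, at the top of the barrier 3.7 Å, in the final form 3.3 Å. Which of the pair turns over the lower barrier? Compound P passes over a barrier 6.1 kcal/mol lower than that of compound Q. The thiophene and the cycloheptane sit on the carbonyl carbons, the pyrazole and the pyridone on the nitrogens. The molecules differ in more than the groups beside the axis.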